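Looking at `C[C:9]1([O:3][C:5](=O)O)C[NH:1]1` next to `C[C:9](C[NH:1][C:5](=O)O)=[O:3]`, the forecaster thought of an acyl transfer inside one molecule, tied to the opening of the three-membered ring. It pictured the lone pair on the ring nitrogen attacking the carbonate carbon. It reasoned that the oxygen released from the carbonate would become the ketone oxygen.

My own reading of the drawn structures, for reference. In the reactant C9 sits in a three-membered ring with N1 and a methylene carbon, and it carries a methyl group and O3. O3 is bonded to C5, which bears a carbonyl oxygen and a hydroxyl group. In the product the ring is gone. N1-C9 breaks, C5-O3 breaks, N1-C5 forms, and C9-O3 rises to a double bond. The four reacting atoms N1, C9, O3 and C5 make a ring of four atoms at the transition state.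

Now the reasoning toward the guesses. The forecaster argued that a four-atom array would put the attacking nitrogen at poor angles to the carbonyl carbon, so it expected this to push the barrier up. Against that, the forecaster reasoned that the driving force should be large, since opening the small ring, a new ketone and a carbamic acid with a delocalised nitrogen lone pair would all help the product. It thought that the methyl group on C9 would support the developing carbonyl. The forecaster concluded that the barrier should come from weighing the awkward geometry against this release of energy. From the expected large release of energy, the forecaster inferred an early transition state. It therefore expected N1-C5 to be only partly made and C5-O3 to be stretched only a bit beyond an ordinary single bond.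

Geometry of the saddle point next. The calculation gives 1.54 Å for N1-C9 and 1.73 Å for C5-O3 and 1.60 Å for N1-C5 at the transition state.

To say how far each bond has changed I need a convention: charges are IAO charges and bond orders are Wiberg bond orders in the IAO basis, at B3LYP-D3(BJ)/def2-SVP on the data set's geometries. On the ring bond: N1-C9 stands at 24% of its change in bond order at the transition state. On the two bonds at the carbonate carbon: C5-O3 stands at 55% of its change in bond order, and N1-C5 stands at 59% of its change in bond order. The calculation also gives C9-O3 with a bond order of 1.11. Comparing the acyl bonds with the ring bond: C5-O3 is further along than N1-C9 at the transition state, and at the transition state, N1-C5 is further along than N1-C9. Over all three: the three forming and breaking bonds have made 46% of their change in bond order on average at the transition state.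

Charges at the four reacting atoms, for my later use: the calculation gives C5 with a charge of 0.63 e and O3 with a charge of -0.53 e. It also gives C9 with a charge of 0.37 e and N1 with a charge of -0.24 e.

Then the energies, with the convention up front: the level is B3LYP-D3/TZVP in the gas phase and the energies are given in electronic energy, unless something else is named; a barrier is counted from the reactant as the data set optimised it on its own. The RGD1 data set gives the energies, at B3LYP-D3/TZVP; ours, on the set's geometries, are the bond orders and charges, at B3LYP-D3(BJ)/def2-SVP; the set assigned the saddle point to this reaction with a trained classifier, and it reports no path followed from it at a DFT level. The data set lists this step in the opposite direction: the side told here as the reactant is the one that it lists as the product, and the barrier told here is counted from the data set's own energies of the saddle point and of that side. For the height of the saddle point the calculation gives a barrier of 40.4 kcal/mol in electronic energy at B3LYP-D3/TZVP in the gas phase (above the reactant as the data set optimised it on its own). Between the two sides it gives a reaction energy in electronic energy at B3LYP-D3/TZVP in the gas phase (between the molecules of the two sides, each as the data set optimised it on its own) that comes to -35.0 kcal/mol. For the way back it gives a reverse barrier of 75.4 kcal/mol in electronic energy at B3LYP-D3/TZVP in the gas phase (above the product as the data set optimised it on its own).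

The verdicts, item by item. On the barrier: the blind forecast of 31.0 kcal/mol for the barrier in electronic energy at B3LYP-D3/TZVP in the gas phase (above the reactant as the data set optimised it on its own) came out 9.4 kcal/mol too low. On the breaking bond at the carbonate carbon: the blind forecast of 1.62 Å for C5-O3 at the transition state came out 0.11 Å too short, which counts as a hit. On the new bond to nitrogen: the forecast of 1.98 Å for N1-C5 came out 0.38 Å too long. On the position of the saddle point: the blind forecast that the transition state would be early does not hold: the saddle point is central.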